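Start with what you can read straight off the board. In `C1CC1[C:3]#[N+:8][O-:6]` the carbon C3 carries a cyclopropyl group, a ring of three carbons, and C3 is linked through N8 to O6, which bears the formal negative charge. In `Cl[CH:4]=[CH2:9]` the alkene has a chlorine on C4, while C9 at the other end is a plain methylene end.

What can these two molecules do with each other? The chain has two ends, C3 and O6, and the alkene has two carbons, C4 and C9. Two new bonds must form, and there are two ways to pair the ends. Here is the path named substituted carbon at oxygen, `C1CC1[C:3]#[N+:8][O-:6].Cl[CH:4]=[CH2:9]>>Cl[C@@H:4]1[O:6][N:8]=[C:3](C2CC2)[CH2:9]1`: C3-C9 forms, O6-C4 forms and the ring of `Cl[C@H:4]1[CH2:9][C:3](C2CC2)=[N:8][O:6]1` closes, with the chlorine-bearing C4 between O6 and C9. Now swap the pairing and you have the path named substituted carbon at carbon, `C1CC1[C:3]#[N+:8][O-:6].Cl[CH:4]=[CH2:9]>>Cl[C@@H:4]1[C:3](C2CC2)=[N:8][O:6][CH2:9]1`: C3-C4 forms, O6-C9 forms and the ring of `Cl[C@H:4]1[CH2:9][O:6][N:8]=[C:3]1C1CC1` closes, with C4 between C3 and C9. Both products are five-membered rings, and on either path the alkene bond C4-C9 drops to a single bond and the triple bond C3-N8 drops to a double bond. At each transition state the reacting atoms form a ring of five atoms.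

Which pairing would you back from the structures alone? The forecaster reasoned that C3 should carry the larger orbital coefficient and should bond to the terminal carbon C9. It reasoned that chlorine would leave C9 the more accessible alkene carbon. The forecaster thought that the slim O6 would suit the chlorine-bearing carbon. The forecaster argued that bonding C3 to C4 would force the cyclopropyl group and the chlorine close together and would mismatch the orbital coefficients. The forecaster expected that the substituted carbon at oxygen path would have the lower barrier.

What follows is electronic energy at ωB97M-V/def2-TZVP on geometries from B3LYP-D3(BJ)/def2-SVP in the gas phase, with each barrier counted from the separated molecules, wherever nothing else is named. On the barriers: the blind forecast that the substituted carbon at oxygen path would have the lower barrier does not hold: the barrier in electronic energy above the separated molecules at ωB97M-V/def2-TZVP//B3LYP-D3(BJ)/def2-SVP in the gas phase on the substituted carbon at carbon path, 14.3 kcal/mol, and that on the substituted carbon at oxygen path, 13.7 kcal/mol, are about the same. As a single gap, the barrier in electronic energy above the separated molecules at ωB97M-V/def2-TZVP//B3LYP-D3(BJ)/def2-SVP in the gas phase of the substituted carbon at oxygen path and that of the substituted carbon at carbon path lie 0.6 kcal/mol apart, which counts as about the same. For the verdict between the two paths, the substituted carbon at oxygen path and the substituted carbon at carbon path lie too close to name a winner.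

Now look inside the saddle points. How far have the new bonds come there? The bond orders are of Wiberg's kind, in the IAO basis, at B3LYP-D3(BJ)/def2-SVP. Begin with the pairing that puts C3 on C9: C3-C9 has made 32% of its change in bond order at the transition state of the substituted carbon at oxygen path, and O6-C4 has made 19% of its change in bond order. On average the two forming bonds stand at 26% of their change in bond order.

Turn to the pairing that puts C3 on C4: C3-C4 has made 31% of its change in bond order at the transition state of the substituted carbon at carbon path, and O6-C9 has made 27% of its change in bond order. On average the two forming bonds stand at 29% of their change in bond order.

Put those two averages side by side, and you can see that the mean share of their change in bond order that the two forming bonds have made at the transition state of the substituted carbon at carbon path, 29%, and that at the transition state of the substituted carbon at oxygen path, 26%, are about the same. What about the balance between the two forming bonds on each path? Here the synchronicity at the transition state of the substituted carbon at carbon path, 0.93, is larger than that at the transition state of the substituted carbon at oxygen path, 0.76. And where do these saddle points stand along the way from reactants to products? The answer is that the transition state is early in both paths.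

A second pair of barrier values deserves a glance, so that you can compare it with the first for yourself: the barrier in electronic energy above the separated molecules at B3LYP-D3(BJ)/def2-SVP in the gas phase on the substituted carbon at carbon path, 10.0 kcal/mol, and that on the substituted carbon at oxygen path, 9.4 kcal/mol, are about the same.

What remains is the far end of each path, the two finished rings. For those, the reaction energy in electronic energy between the separate, relaxed molecules of the two sides at ωB97M-V/def2-TZVP//B3LYP-D3(BJ)/def2-SVP in the gas phase on the substituted carbon at carbon path, -48.4 kcal/mol, is higher than that on the substituted carbon at oxygen path, -53.2 kcal/mol.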